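`CC(C)(C)[C@@H:2]([CH:8]=[CH2:6])[S:5][C:4]#[N:1]>>CC(C)(C)/[CH:2]=[CH:8]\[CH2:6][N:1]=[C:4]=[S:5]`

`C[C@@H:2]([CH:8]=[CH2:6])[S:5][C:4]#[N:1]>>C/[CH:2]=[CH:8]\[CH2:6][N:1]=[C:4]=[S:5]`

The two reactions drawn here belong to one class: read from left to right, each is a [3,3]-sigmatropic rearrangement of an allylic cyanate or thiocyanate to an isocyanate or isothiocyanate.

The single change between the two structures is the group on C2: a tert-butyl group in the tert-butyl member, a methyl group in the methyl member. Each reactant is an allylic thiocyanate: C2 bears one hydrogen, the varied group, the sulfur S5 and a vinyl group made of C8 and C6, and S5 carries the cyano carbon C4, triply bonded to N1. In both reactions N1-C6 forms and S5-C2 breaks, and the reacting atoms N1, C4, S5, C2, C8 and C6 form a ring of six atoms at the transition state. C2-C8 rises to a double bond, C8-C6 drops to a single bond, C4-S5 rises to a double bond, and N1-C4, triple in the reactant, is drawn double in the product. The varied group is bonded directly to C2, an atom whose bond to S5 breaks, and it stands outside the ring of reacting atoms. The products are allylic isothiocyanates: C6 is a methylene carbon attached to N1, and C2, joined to C8 by the double bond, carries the tert-butyl group in one product and the methyl group in the other.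

At 1.0 kcal/mol or less a gap counts as too close to call; each structure is optimised at B3LYP-D3(BJ)/def2-SVP, and the harmonic frequencies are computed on it at the same level; the zero of both barriers is the reactant at its lowest located minimum; every barrier below is computed at B3LYP-D3(BJ)/def2-SVP in the gas phase; a free energy here means 298.15 K and an ideal gas at 1 atm for every molecule.

The barriers in electronic energy are 19.3 kcal/mol for the tert-butyl member and 17.7 kcal/mol for the methyl member; between the two lies a gap of 1.6 kcal/mol, the methyl member being the lower.

In free energy the calculation gives 20.4 kcal/mol for the tert-butyl member and 18.0 kcal/mol for the methyl member; the gap is 2.4 kcal/mol, and the lower barrier is the methyl member's.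

With the change of the kind of energy the tert-butyl member's barrier moves by +1.1 kcal/mol and the methyl member's by +0.3 kcal/mol: the gap (the methyl member's barrier less the tert-butyl member's) goes from -1.6 kcal/mol to -2.4 kcal/mol and so moves by 0.8 kcal/mol.

For the 206 pairs counted in this class, which 148 reactions make up, the median size of a barrier's move is 0.6 kcal/mol, that of a gap's move 0.4 kcal/mol; 1.1 kcal/mol or less is the move of eight gaps in ten; counted over the 141 pairs whose gap is called in electronic energy: the same order in free energy in 125, the other order in none, too close to call in 16; this pair is among those counted.

As for a further pair of this class, the gap in free energy is estimated as the gap in electronic energy, plus or minus 1.1 kcal/mol in eight cases of ten; a barrier by itself moves by 0.6 kcal/mol in the median, more than a gap (0.4 kcal/mol) but less than twice as far; these numbers leave aside how near the harmonic treatment comes to the truth.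

The gap of this pair moves by 0.8 kcal/mol, which lies within the 1.1 kcal/mol that covers eight cases of ten; the methyl member has the lower barrier in electronic energy and in free energy alike: the order holds.

How often such an estimate holds was counted on some computed cases of the class; for further cases it may hold less often.

Outside that comparison, on the same geometries, the more reliable ωB97M-V/def2-TZVP gives electronic barriers of 28.7 kcal/mol for the tert-butyl member and 26.5 kcal/mol for the methyl member.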